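Let us walk through this case from the very beginning of the path, where every bond is still as drawn. You have two molecules side by side. One is `N[CH2:1]O`, a carbon C1 that carries an amino group, a hydroxyl group and the hydrogen H1. The other is `C[C:4](=O)[OH:6]`, in which the carbonyl carbon C4 holds a methyl group, the doubly bonded oxygen and the hydroxyl oxygen O6. At the far end of the path stand `C[C:4](=O)[C@@H:1](N)O` and `[OH2:6]`.

What has to happen between these two ends? Read it off the labels. C1-C4 forms, and this is the new carbon-carbon bond of the ketone. H1-O6 forms, and it completes the water molecule. C1-H1 breaks. C4-O6 breaks. Count the atoms that take part: C1, H1, O6 and C4. They are joined in a loop, so the reacting atoms form a ring of four atoms at the transition state.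

That leaves you with questions which the drawing alone cannot settle. How high is the climb? Where on the path does the transition state lie? Is there a stop on the way? And how do the bond changes stand against one another at the top?

You need two conventions in hand for the walk. On the energies, the level is B3LYP-D3(BJ)/def2-SVP in the gas phase and the energies are given in electronic energy, unless something else is named; a barrier is counted from the complex of the two partners. On the bonds, the charges are IAO charges and the bond orders are of Wiberg's kind, in the IAO basis.

Now step onto the path. Keep your eye on the four atoms of the ring and ask where each pair stands: in the calculation, at 27% of the stretch of the path in which the bonds change the electronic energy at B3LYP-D3(BJ)/def2-SVP in the gas phase is 50.4 kcal/mol above the complex of the two partners, with C1-C4 at 2.31 Å (bond order 0.07), H1-O6 at 1.70 Å (0.03), C1-H1 at 1.08 Å (0.77), C4-O6 at 1.52 Å (0.86).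

Is there an intermediate somewhere further on? Here the calculation is plain: the path has a single stage.

Where, then, is the top? The computed path says that the transition state lies at 56% of the stretch of the path in which the bonds change. And what kind of transition state is that, if you go by the bonds themselves? Judged by how far the bond changes have come, the transition state is central.

Now compare the two bonds that share C1, the one to the departing hydrogen and the one to the incoming carbon. Which of them has come further at the top? The bond orders decide this: at the transition state, C1-C4 is less advanced than C1-H1.

Move on beyond the top and look at the hydrogen H1. Which neighbour holds it now, C1 or O6? And what has become of the two bonds at C4? On this side, at 74% of the stretch of the path in which the bonds change the electronic energy at B3LYP-D3(BJ)/def2-SVP in the gas phase is 65.0 kcal/mol above the complex of the two partners, with C1-C4 at 1.93 Å (bond order 0.70), H1-O6 at 0.99 Å (0.77), C1-H1 at 1.85 Å (0.05), C4-O6 at 1.83 Å (0.33).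

You still owe yourself the height of the climb. How high is it? For the path you have just followed, the saddle point gives a barrier in electronic energy above the complex of the two partners at B3LYP-D3(BJ)/def2-SVP in the gas phase that comes to 86.0 kcal/mol. And does a second level, applied to the same geometries, put it elsewhere? That single-point energy yields a barrier in electronic energy above the complex of the two partners at ωB97M-V/def2-TZVP//B3LYP-D3(BJ)/def2-SVP in the gas phase that comes to 86.0 kcal/mol.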